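`O=[C:5]=[CH:4]F.COC[CH:8]=[O:9]>>COC[C@@H:8]1[C@@H:4](F)[C:5](=O)[O:9]1`

`O=[C:5]=[CH:4]F.C[CH:8]=[O:9]>>C[C@@H:8]1[C@@H:4](F)[C:5](=O)[O:9]1`

The two reactions shown share their class: either one, taken from left to right as drawn, is a [2+2] cycloaddition of a ketene with a carbonyl compound to a beta-lactone.

The single change between the two structures is the group on C8: a methoxymethyl group in the methoxymethyl member, a methyl group in the methyl member. The left-hand side of each reaction holds two separate molecules: a fluorinated ketene, with fluorine on C4 and a doubly bonded oxygen on C5, and an aldehyde, whose carbonyl group is C8-O9. The right-hand side holds one molecule, a beta-lactone with a four-membered ring. That molecule has two bonds absent from the left-hand side, C4-C8 and C5-O9. No connection between atoms is gone: C4-C5 drops to a single bond, and C8-O9 drops to a single bond. The changed group sits directly on an atom whose bonds change, on both sides: C8 is the carbonyl carbon of the aldehyde on the left and a ring carbon on the right.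

Two reaction energies within 1.0 kcal/mol of each other are too close to call; otherwise the more negative one is named as the lower; both reaction energies are defined alike: the difference between the separate, relaxed molecules of the two sides, with the left-hand side subtracted; only the kind of energy changes; level and medium stay B3LYP-D3(BJ)/def2-SVP and the gas phase; structures are not part of the comparison: reactants and products are those of B3LYP-D3(BJ)/def2-SVP, and so are the harmonic frequencies; the conditions behind a free energy are an ideal gas at 1 atm for each molecule, and 298.15 K; where two molecules become one, the free motion of two is traded for vibration in one, and the entropy so lost puts the reaction energy in free energy above the electronic one.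

In electronic energy the methoxymethyl member shows a reaction energy of -46.7 kcal/mol, the methyl member one of -44.1 kcal/mol; the difference comes to 2.6 kcal/mol, and the lower value belongs to the methoxymethyl member.

The methoxymethyl member has a reaction energy of -29.0 kcal/mol in free energy, the methyl member one of -26.1 kcal/mol; the methoxymethyl member's reaction energy is the lower of the two, by 2.9 kcal/mol.

The methyl member's reaction energy less the methoxymethyl member's equals the energy of an exchange on paper, in which the methyl member's reaction runs forwards and the methoxymethyl member's backwards.

The shifts from electronic energy to free energy are +17.7 kcal/mol (the methoxymethyl member) and +18.0 kcal/mol (the methyl member); the difference reads +2.6 kcal/mol in electronic energy and +2.9 kcal/mol in free energy and so changes by 0.3 kcal/mol.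

The count for this class covers 461 pairs built from 357 reactions: this change of the kind of energy shifts a reaction energy by 18.1 kcal/mol and the difference within a pair by 0.3 kcal/mol, median sizes; in eight pairs out of ten the difference changes by at most 0.7 kcal/mol; ranking is possible in electronic energy for 393 pairs: in free energy the ranking comes out the same in 378, opposite in none, too close to call in 15; this pair is part of that count.

If a further pair from the class is to be judged, take the difference as it stands in electronic energy and use that value in free energy: eight pairs out of ten stay within 0.7 kcal/mol; in 378 of the 393 ranked pairs the lower member stays the same; for a single reaction energy the median shift is 18.1 kcal/mol, two times the difference's 0.3 kcal/mol or more; whether the harmonic treatment is right in itself, these counts do not say.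

For this pair the rule is off by 0.3 kcal/mol, a miss within the 0.7 kcal/mol that covers eight pairs in ten; and the methoxymethyl member keeps the lower reaction energy from electronic energy to free energy.

How often such an estimate holds was counted on some computed cases of the class; for further cases it may hold less often.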